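The groups at the reacting atoms can be read straight off the drawing: `C[C:6]#[N+:2][C-:8](C1CCC1)[CH:1]=[C:4](C)[CH3:7]>>C/[CH:6]=[N:2]/[C:8](C1CCC1)=[CH:1]\[C:4](C)=[CH2:7]`. As drawn, from left to right, this step is a [1,6] shift of hydrogen from a methyl group, cis to the dipole on the far carbon of the vinyl group, to the nitrile carbon of a C-vinyl nitrile ylide, giving a 2-azatriene.

C6, the carbon that takes the hydrogen, bears one methyl group and a triple bond to N2, which carries the formal positive charge. N2 is joined to C8, which carries the formal negative charge. C8 bears a cyclobutyl ring and the vinyl carbon C1. C1 has one hydrogen of its own and a double bond to C4. C4 bears two methyl groups, and one of them is C7, the carbon that gives up H7.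

H7-C7 breaks and H7-C6 forms. C7-C4 rises to a double bond, and C7 is now a methylene end. C4-C1 drops to a single bond, and C1-C8 rises to a double bond. The triple bond at C6 becomes a double bond to nitrogen, C6 now bears the former H7, and the product carries neither formal charge.

Counted from the reactant at its lowest located minimum: electronic energies, gas phase, geometries from B3LYP-D3(BJ)/def2-SVP throughout. This step's barrier is 11.2 kcal/mol at B3LYP-D3(BJ)/def2-SVP and 12.6 kcal/mol at B3LYP-D3(BJ)/def2-TZVP: it moves by +1.4 kcal/mol. The 166 steps of its class computed alike show +1.4 kcal/mol in the median for that change, eight of ten between +1.1 kcal/mol and +1.7 kcal/mol: this step lies inside that span. The class's median added to the barrier at B3LYP-D3(BJ)/def2-SVP estimates the barrier at B3LYP-D3(BJ)/def2-TZVP for a next step computed alike, 0.3 kcal/mol being the allowance: for eight of ten or more of the counted steps the allowance was enough. With no median added, this step's two barriers, 11.2 kcal/mol and 12.6 kcal/mol, are 1.4 kcal/mol apart; the sum with the median is 12.6 kcal/mol, 0.0 kcal/mol the distance left: within the allowance. This step belongs to the 166 steps counted.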